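`C=[C:9]=[CH:1][C:5](=O)[CH:3]=O`

Start with what the drawing gives you. A formyl group, C3 with its oxygen, sits on the carbonyl carbon C5. C5 is bonded to C1, a carbon with one hydrogen, and C1 is double-bonded to C9, the central carbon of an allene. C9 carries a methylene end on its other side. Written out, the step is `C=[C:9]=[CH:1][C:5](=O)[CH:3]=O>>C=[C:9]([CH:3]=O)[CH:1]=[C:5]=O`. So what has to change? On the right, the formyl group sits on C9, and C1, C5 and the oxygen on C5 make up a ketene. C3-C9 forms and C5-C3 breaks. In the same step C5-C1 rises to a double bond and C1-C9 drops to a single bond. C3, C5, C1 and C9 make a ring of four atoms at the transition state.

Now, what would you expect from these structures alone? The forecaster reasoned that the migrating carbon would have to bridge C5 and C9 across C1, and that such a shift would demand a high barrier. The forecaster expected C5-C3 to lengthen first, because stretching it should free C3 to migrate. The forecaster assumed the two ends of the reaction to lie close in energy, and so it judged that the transition state should sit near the middle of the path. The forecaster pictured a single continuous stage with no intermediate.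

Now for the calculation, and you need two conventions. The level is B3LYP-D3(BJ)/def2-SVP in the gas phase and the energies are given in electronic energy, unless something else is named; a barrier is counted from the minimum at the reactant end of the path. The bond orders are of Wiberg's kind, in the IAO basis.

Keep your eye on C3 and its two partners, C5 and C9. 25% into the stretch of the path in which the bonds change, the electronic energy at B3LYP-D3(BJ)/def2-SVP in the gas phase stands at 40.8 kcal/mol above the minimum at the reactant end of the path; C3-C9 is 2.03 Å long (bond order 0.20), C5-C3 is 1.71 Å long (0.76).

Where does the transition state lie? The transition state comes at 44% of the stretch of the path in which the bonds change. The blind forecast that the transition state would be central holds: the two forming and breaking bonds have made 48% of their change in bond order at the transition state, on average: by that measure (under 40% early, over 60% late) it is central; where it lies on the way, in per cent of the stretch, is another measure.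

Do C3-C9 and C5-C3 change together, or one after the other? C3-C9 reaches half of its change at 44% of the stretch of the path in which the bonds change, and C5-C3 reaches half of its change at 45% of that stretch. The blind forecast that C5-C3 would change before C3-C9 along the path stays open: the calculation does not settle it.

Taking the path as a whole, the forecast that the path would run in one stage holds: the path has a single stage.

How high is the barrier, then? The calculation reports a barrier in electronic energy above the minimum at the reactant end of the path at ωB97M-V/def2-TZVP//B3LYP-D3(BJ)/def2-SVP in the gas phase that comes to 58.2 kcal/mol. Beside it stands a barrier in electronic energy above the minimum at the reactant end of the path at B3LYP-D3(BJ)/def2-SVP in the gas phase that comes to 54.0 kcal/mol. The blind forecast of 38.0 kcal/mol for the barrier in electronic energy above the minimum at the reactant end of the path at B3LYP-D3(BJ)/def2-SVP in the gas phase came out 16.0 kcal/mol too low.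

Now go over the top and read C3-C9 and C5-C3 once more. 100% into the stretch of the path in which the bonds change, the electronic energy at B3LYP-D3(BJ)/def2-SVP in the gas phase stands at 0.4 kcal/mol below the minimum at the reactant end of the path; C3-C9 is 1.51 Å long (bond order 0.95), C5-C3 is 2.46 Å long (0.02). Note that the point at 100% of that stretch is not the path's end: its energy stands 21.3 kcal/mol above the minimum at the product end of the path. The reaction comes with a -21.7 kcal/mol reaction energy in electronic energy between the minima at the two ends of the path at B3LYP-D3(BJ)/def2-SVP in the gas phase. At this level the reaction runs further downhill than the forecaster assumed when it took the two ends to lie close in energy.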